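`C/[N:3]=[C:8](\C)[O:9][c:4]1ccccc1>>C[N:3]([C:8](C)=[O:9])[c:4]1ccccc1`

`C/[N:3]=[C:8](\C)[O:9][c:4]1ccc(C(F)F)cc1>>C[N:3]([C:8](C)=[O:9])[c:4]1ccc(C(F)F)cc1`

The two reactions shown share their class: either one, taken from left to right as drawn, is a Chapman rearrangement.

The two reactants differ in one group: the carbon of the phenyl ring that bears a hydrogen in the hydrogen member bears a difluoromethyl group in the difluoromethyl member. On the left-hand side of each reaction stands an aryl imidate. C8 carries a methyl group, has a double bond to N3 and a single bond to O9, and O9 is bonded to the ring carbon C4. N3 has a methyl group of its own. On the right-hand side stands an amide: O9 is now the carbonyl oxygen on C8, and N3 bears the ring through C4. For both reactions, C4-N3 is the new bond and C4-O9 is lost. O9-C8 rises to a double bond, and C8-N3 drops to a single bond. The varied position is the ring carbon opposite C4, three ring bonds away from it. On the left-hand side, C4 there holds O9; on the right-hand side, it holds N3. The difluoromethyl group thus stands on neither an atom whose bonds change nor a neighbour of one, but further off, on both sides.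

Which member has the lower, that is the more negative, reaction energy is said only for differences above 1.0 kcal/mol; the reaction energies compared are electronic ones, for the gas phase; the same structures, those optimised at B3LYP-D3(BJ)/def2-SVP, are used at both levels; for both members the reaction energy is taken between the reactant and the product, each at its lowest located minimum, right-hand side less left-hand side.

The hydrogen member's reaction energy at B3LYP-D3(BJ)/def2-SVP amounts to -21.3 kcal/mol, the difluoromethyl member's to -20.8 kcal/mol; neither is named as the lower, since 0.5 kcal/mol is too close to call.

Taken at B3LYP-D3(BJ)/def2-TZVP, the reaction energy is -20.3 kcal/mol in the hydrogen member's case and -19.1 kcal/mol in the difluoromethyl member's; the two differ by 1.2 kcal/mol, with the hydrogen member the lower.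

On paper, the difluoromethyl member's reaction forwards and the hydrogen member's backwards add up to an exchange, whose energy is the difluoromethyl member's reaction energy less the hydrogen member's.

The shifts from B3LYP-D3(BJ)/def2-SVP to B3LYP-D3(BJ)/def2-TZVP are +1.0 kcal/mol (the hydrogen member) and +1.7 kcal/mol (the difluoromethyl member); the difference between the two changes by 0.7 kcal/mol, from +0.5 kcal/mol to +1.2 kcal/mol.

The count for this class covers 178 pairs built from 132 reactions: 0.2 kcal/mol is the median size of a difference's change, 1.0 kcal/mol that of a reaction energy's shift; in eight pairs out of ten the change is 0.7 kcal/mol or less; a lower member can be named at B3LYP-D3(BJ)/def2-SVP in 67 pairs: at B3LYP-D3(BJ)/def2-TZVP the same member is lower in 56, the other in none, and the call is too close in 11; this pair was itself counted.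

In the case of one more pair from this class, take the difference as it stands at B3LYP-D3(BJ)/def2-SVP and use that value at B3LYP-D3(BJ)/def2-TZVP: eight pairs out of ten stay within 0.7 kcal/mol; the lower member stays the lower in 56 of 67 pairs that can be ranked; single reaction energies are shifted at least twice as much, 1.0 kcal/mol against 0.2 kcal/mol in the median; what is measured is the change of level, not the error of either level.

This pair's own difference changes by 0.7 kcal/mol between the two settings, within the rule's 0.7 kcal/mol; at B3LYP-D3(BJ)/def2-SVP no lower member can be named, while at B3LYP-D3(BJ)/def2-TZVP the hydrogen member lies lower.

How often such an estimate holds was counted on some computed cases of the class; for further cases it may hold less often.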